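Which bonds does the step `C[C:4]#[N+:7][CH2-:9].C[C:5]#[C:1]Cc1ccccc1>>C[C:4]1=[N:7][CH2:9][C:5](C)=[C:1]1Cc1ccccc1` make and break, and what stands at the atoms that carry them? As drawn, from left to right, this step is a 1,3-dipolar cycloaddition of a nitrile ylide to an alkyne.

Two bonds have to be made, C4-C1 and C9-C5, and no pair of atoms is parted. The ylide `C[C:4]#[N+:7][CH2-:9]` offers a chain of three atoms, C4, N7 and C9. C4 carries a methyl group and is triply bonded to N7, N7 bears the formal positive charge, and C9 is a methylene end with the formal negative charge. The alkyne `C[C:5]#[C:1]Cc1ccccc1` offers two atoms, C1 and C5, joined by a triple bond. Each of them has one substituent: a benzyl group on C1 and a methyl group on C5. The ends of the ylide chain pair with the alkyne carbons in one definite way: C4 bonds to the benzyl-bearing C1, and C9 bonds to the methyl-bearing C5. The product `C[C:4]1=[N:7][CH2:9][C:5](C)=[C:1]1Cc1ccccc1` is a neutral molecule with a new five-membered ring. In it C4 has a double bond to N7, C9 is a ring methylene, and C1 and C5 share a double bond.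

The two barriers are taken from the separated molecules; one level serves throughout, B3LYP-D3(BJ)/def2-SVP, for geometries and harmonic frequencies too; free energies are for ideal gases at 1 atm each, 298.15 K; in this class two molecules meet at the saddle point. A free energy of activation holds more than the electronic barrier: the changes in zero-point energy and thermal enthalpy, and the entropy change times minus the temperature. For this step the calculation gives 5.6 kcal/mol in electronic energy and 20.4 kcal/mol in free energy: its correction is +14.8 kcal/mol. By itself the entropy term is +14.2 kcal/mol: two molecules that moved freely are one unit at the saddle point, and that motion is now vibration. Counted over 167 of the class's steps, the correction has a median of +12.6 kcal/mol; the middle four fifths reach from +11.6 kcal/mol to +13.7 kcal/mol; the step told here lies over that range. With only the electronic barrier of a further step in hand: add 12.6 kcal/mol, keep 1.1 kcal/mol as margin; at least four of five counted steps lay inside. This step's own sum, 18.2 kcal/mol, misses the computed 20.4 kcal/mol by 2.2 kcal/mol: outside the margin.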